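Question: for the change of `[H]/N=C(NC[CH2:6][OH:2])/[N:1]=[N:7]/[H]` into `[H]/N=C(\NC[CH:6]=[O:2])[NH:1][NH2:7]`, how high is the free-energy barrier, and what does it come to in time?

Two bonds are made and two are given up. N1-H6 forms and N7-H2 forms; C6-H6 breaks and O2-H2 breaks. Along with this, C6-O2 rises to a double bond and N1-N7 drops to a single bond. Both hydrogens leave the alcohol end of the chain and arrive at the two linked nitrogens within one molecule, and at the transition state the reacting atoms form a ring of six atoms.

How high is the climb? On the convention, energies are given in free energy (low modes after Grimme, 1 M) at ωB97M-V/def2-TZVP//B3LYP-D3(BJ)/def2-SVP in the gas phase, unless something else is named, and a barrier is counted from the minimum at the reactant end of the path. The calculation finds a 35.1 kcal/mol barrier in free energy (low modes after Grimme, 1 M) above the minimum at the reactant end of the path at ωB97M-V/def2-TZVP//B3LYP-D3(BJ)/def2-SVP in the gas phase.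

What does such a barrier mean as a time? A rate constant here is what transition state theory gives for a free-energy barrier at one stated temperature, for the gas phase. A half-life is the time after which half of the starting molecules are left at that rate constant.

For the one temperature the result is an Eyring rate constant of 8.6 x 10^-10 s-1 at 353 K (80 °C), from the free energy (low modes after Grimme, 1 M) barrier carried to that temperature, which yields a half-life of 25.7 y at 353 K (80 °C), from the free energy (low modes after Grimme, 1 M) barrier carried to that temperature. That is a time counted in years. For the other temperature transition state theory gives an Eyring rate constant of 1.2 x 10^-7 s-1 at 393 K (120 °C), from the free energy (low modes after Grimme, 1 M) barrier carried to that temperature, and with it a half-life of 64.6 d at 393 K (120 °C), from the free energy (low modes after Grimme, 1 M) barrier carried to that temperature. That is a time counted in days.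

How firmly do these times stand? None of these times is sharper than the barrier behind it, and a barrier at this level may be off by 3 to 5 kcal/mol, which at room temperature is a factor of about 160 to 4,600 in rate.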